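In the drawn reaction `CC(C)(C)/[N:4]=[CH:2]/[N:8](C)[C:7](C)=O>>CC(C)(C)[N:4]([C:7](C)=O)/[CH:2]=[N:8]/C`, a tert-butyl group sits on N4, while N8 carries a methyl group and an acetyl group, whose carbonyl carbon is C7.

The step drawn here, read from left to right, is a 1,3-shift of an acyl group between the two nitrogens of an amidine.

Between the two nitrogens stands C2, a carbon that bears one hydrogen. In the reactant, N4 is double-bonded to C2 and has the tert-butyl carbon as its other partner, while N8 has three single bonds: to C2, to its methyl group and to C7. C7 also has a double bond to oxygen and a bond to a methyl group. That acetyl carbon, C7, passes from N8 to N4: the C7-N8 bond breaks and a new C7-N4 bond forms. In the same step, C2-N4 drops to a single bond and N8-C2 rises to a double bond. In the product, N4 has three single bonds, to the tert-butyl carbon, C2 and C7, and N8 bears a methyl group and the double bond to C2.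

Every structure stays as optimised in the gas phase; a solvent model changes the energy alone; one level serves throughout, B3LYP-D3(BJ)/def2-SVP, and the energies are electronic; barriers are heights above the reactant at its lowest located minimum.

This step's barrier is 38.7 kcal/mol in the gas phase and 37.8 kcal/mol in a conductor-like polarizable continuum model of toluene, and the shift is -0.9 kcal/mol.

Looking at all 86 counted steps of this class, a median shift of -1.1 kcal/mol is found, and a span of -2.0 kcal/mol to -0.4 kcal/mol for eight of ten; this step belongs to those counted and lies within that span.

For a further step that belongs to this class, the class's rule gives that step's barrier in the conductor-like model of toluene as the one in the gas phase less 1.1 kcal/mol; the margin on that is 0.9 kcal/mol, the span's greatest distance from the median; the margin takes up the spread of the shift: how near a continuum model comes to a real solvent is another matter; at 0.9 kcal/mol the margin is over half of the median's 1.1 kcal/mol: the rule says which way the barrier shifts rather than how far.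

Taking this step as the case, 38.7 kcal/mol less 1.1 kcal/mol is 37.6 kcal/mol, while the conductor-like model of toluene gives 37.8 kcal/mol; the two lie 0.2 kcal/mol apart, inside the margin; with nothing taken off the gap would be 0.9 kcal/mol.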